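Two trifluoromethyl groups and a furan ring stand on the reacting atoms of the bicyclic reactant in `FC(F)(F)[C:1]1=[C:3](C(F)(F)F)[C@@:7]2(c3ccoc3)O[C@@H:2]1[CH:6]=[CH:9]2>>FC(F)(F)[C:1]#[C:3]C(F)(F)F.c1cc(-[c:7]2o[cH:2][cH:6][cH:9]2)co1`. The step drawn here, read from left to right, is a retro-Diels-Alder loss of an alkyne from a 7-oxanorbornadiene to a furan. In the reactant, C1 and C3 are the two carbons of a tetrasubstituted double bond, and each bears one trifluoromethyl group. C1 is bonded to the bridgehead C2, which carries one hydrogen; C3 is bonded to the other bridgehead, C7. C7 bears the furan substituent, a ring attached through a carbon that is not adjacent to its own oxygen. That ring takes no part in the bond changes as drawn. A single oxygen atom links C2 and C7 as a one-atom bridge and stays bonded to both of them. The remaining bridge consists of C6 and C9, two carbons that each carry one hydrogen and share the other double bond of the bicycle; C6 is attached to C2, and C9 to C7. The six carbons C1, C3, C7, C9, C6 and C2 make up a six-membered ring, and the oxygen bridge divides it into two five-membered rings that share that oxygen. Two bonds break: C7-C3 and C2-C1. The C1-C3 bond rises to a triple bond, which gives an alkyne whose two carbons each keep one trifluoromethyl group. In the other fragment, C7-C9 and C6-C2 each rise to a double bond, and C9-C6 drops to a single bond. The new ring is a furan, and its carbon C7 bears the original furan ring through one carbon-carbon bond. Counted from the reactant at its lowest located minimum: electronic energies, gas phase, geometries from B3LYP-D3(BJ)/def2-SVP throughout. The barrier of this step: 28.4 kcal/mol at B3LYP-D3(BJ)/def2-SVP; 26.1 kcal/mol at B3LYP-D3(BJ)/def2-TZVP; the move, -2.3 kcal/mol. The class's own record, 153 steps computed alike: a median move of -1.6 kcal/mol, eight of ten from -2.4 kcal/mol to -1.2 kcal/mol: this step lies inside that span. Add the class's median to a barrier at B3LYP-D3(BJ)/def2-SVP: in eight of ten or more of these steps the sum lay within 0.8 kcal/mol of the barrier at B3LYP-D3(BJ)/def2-TZVP; on a next step of the class allow for as much. On this step itself 28.4 kcal/mol with the median added gives 26.8 kcal/mol, 0.7 kcal/mol from the 26.1 kcal/mol at B3LYP-D3(BJ)/def2-TZVP: within that allowance. On the same geometries the more reliable ωB97M-V/def2-TZVP gives this step a barrier of 35.7 kcal/mol.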